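I start with the drawing: `COC(=O)[N:1]=[N+:5]=[N-:2].CCO[C:9]1=[CH:6]CCC1>>CCO[C@@:9]12CCC[C@@H:6]1[N:1](C(=O)OC)[N:5]=[N:2]2`. N1 carries the methoxycarbonyl group. N5 stands in the middle of the azide chain and bears the positive formal charge. N2 stands at the other end, with no group on it and a negative formal charge. On the alkene, C9 carries the ethoxy group and one ring carbon. C6 carries one hydrogen and one ring carbon. The alkene belongs to a five-membered carbon ring. Two bonds must form: N1-C6 and N2-C9. The new ring then holds N1, N5, N2, C9 and C6. C6-C9 drops to a single bond, and N1-N5 drops to a single bond.

As drawn, from left to right, this step is a 1,3-dipolar cycloaddition of an azide to an alkene.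

I now have one saddle point to think about. How high does it stand? Which number do I call the barrier, while the kind of energy, the level and the medium are all open?

I fix a reference before I quote anything. The level is ωB97M-V/def2-TZVP//B3LYP-D3(BJ)/def2-SVP in the gas phase, the energies are given in electronic energy and a barrier is counted from the separated molecules, unless something else is named. On that footing the calculation gives a barrier of 24.2 kcal/mol at ωB97M-V/def2-TZVP//B3LYP-D3(BJ)/def2-SVP in the gas phase, in electronic energy, above the separated molecules.

Now I keep the saddle point and walk through the kinds of energy, one at a time. Zero-point energy comes in, and I write down a barrier of 24.7 kcal/mol at ωB97M-V/def2-TZVP//B3LYP-D3(BJ)/def2-SVP in the gas phase, in electronic energy with zero-point energy, above the separated molecules. I move on to enthalpy, and the step carries a barrier of 24.4 kcal/mol at ωB97M-V/def2-TZVP//B3LYP-D3(BJ)/def2-SVP in the gas phase, in enthalpy, above the separated molecules. Free energy is next; with harmonic modes I get a barrier of 37.0 kcal/mol at ωB97M-V/def2-TZVP//B3LYP-D3(BJ)/def2-SVP in the gas phase, in free energy (harmonic, 1 atm), above the separated molecules. I commit to that number and then treat the low modes, which brings me to a barrier of 38.3 kcal/mol at ωB97M-V/def2-TZVP//B3LYP-D3(BJ)/def2-SVP in the gas phase, in free energy (low modes after Grimme, 1 atm), above the separated molecules.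

The standard state of a free energy for a dissolved species is the reference concentration at which that species is counted. I switch to the molar standard state with harmonic modes and note a barrier of 35.1 kcal/mol at ωB97M-V/def2-TZVP//B3LYP-D3(BJ)/def2-SVP in the gas phase, in free energy (harmonic, 1 M), above the separated molecules. Keeping that state, I treat the low modes again and arrive at a barrier of 36.4 kcal/mol at ωB97M-V/def2-TZVP//B3LYP-D3(BJ)/def2-SVP in the gas phase, in free energy (low modes after Grimme, 1 M), above the separated molecules.

That ends the kinds of energy. Next I hold every geometry fixed and change the level alone. Keeping the structures of the saddle point and of the minima on both sides as B3LYP-D3(BJ)/def2-SVP gave them, the barrier in electronic energy above the separated molecules in the gas phase is 15.9 kcal/mol at B3LYP-D3(BJ)/def2-SVP, 14.3 kcal/mol at B3LYP-D3(BJ)/6-31G(d), 21.6 kcal/mol at M06-2X/6-31G(d), 20.8 kcal/mol at PBE0-D3(BJ)/def2-TZVP and 24.2 kcal/mol at ωB97M-V/def2-TZVP.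

I measure each one against the level of the geometry. I start with the same functional on the other basis set. In electronic energy in the gas phase, the change from B3LYP-D3(BJ)/def2-SVP to B3LYP-D3(BJ)/6-31G(d)//B3LYP-D3(BJ)/def2-SVP lowers the barrier, counted from the separated molecules, by 1.6 kcal/mol. Then I turn to the other two functionals. In electronic energy in the gas phase, the change from B3LYP-D3(BJ)/def2-SVP to M06-2X/6-31G(d)//B3LYP-D3(BJ)/def2-SVP raises the barrier, counted from the separated molecules, by 5.7 kcal/mol. In electronic energy in the gas phase, the change from B3LYP-D3(BJ)/def2-SVP to PBE0-D3(BJ)/def2-TZVP//B3LYP-D3(BJ)/def2-SVP raises the barrier, counted from the separated molecules, by 4.9 kcal/mol.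

Last comes the medium. I take two solvents, each with two continuum models. For the first solvent, at B3LYP-D3(BJ)/def2-SVP, in electronic energy, a conductor-like polarizable continuum model of acetonitrile in place of the gas phase moves the barrier, counted from the separated molecules, by 0.5 kcal/mol: the two values count as about the same. With its second model, at B3LYP-D3(BJ)/def2-SVP, in electronic energy, the SMD (solvation model based on density) continuum model of acetonitrile in place of the gas phase moves the barrier, counted from the separated molecules, by 0.7 kcal/mol: the two values count as about the same. For the second solvent, at B3LYP-D3(BJ)/def2-SVP, in electronic energy, a conductor-like polarizable continuum model of toluene in place of the gas phase moves the barrier, counted from the separated molecules, by 0.3 kcal/mol: the two values count as about the same. With its second model, at B3LYP-D3(BJ)/def2-SVP, in electronic energy, the SMD (solvation model based on density) continuum model of toluene in place of the gas phase moves the barrier, counted from the separated molecules, by 0.8 kcal/mol: the two values count as about the same.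

Where does the step lead? The step has a reaction energy of -26.3 kcal/mol at B3LYP-D3(BJ)/def2-SVP in the gas phase, in electronic energy, between the minima at the two ends of the path. It also has a reaction energy of -32.8 kcal/mol at ωB97M-V/def2-TZVP//B3LYP-D3(BJ)/def2-SVP in the gas phase, in electronic energy, between the minima at the two ends of the path.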